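Question: for the ring-forming reaction `CC[CH:6]=[C:2]=O.CCO[CH:7]=[CH2:9]>>CCO[C@H:7]1[C:2](=O)[C@H:6](CC)[CH2:9]1`, follow the changing bonds along the computed path and state where the transition state lies, in which order the new bonds form, and how high the barrier is.

Answer. At the reactant end there are two separate molecules. One is `CC[CH:6]=[C:2]=O`, in which C6 carries an ethyl group and a hydrogen and is doubly bonded to C2, and C2 is in turn doubly bonded to oxygen. The other is `CCO[CH:7]=[CH2:9]`, in which C7 carries the ethoxy group and is doubly bonded to the methylene end C9. The product `CCO[C@H:7]1[C:2](=O)[C@H:6](CC)[CH2:9]1` is a four-membered ring made of these four carbons. Reading the two sides against each other shows what must happen. C6-C9 forms. C2-C7 forms. C6-C2 drops to a single bond, and C7-C9 drops to a single bond as well. The carbonyl group on C2 stays in place, and both C6 and C7 become stereocentres in the ring.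

Three things are open. Do the two new bonds close at one pace, or one after the other? Where on the path is the top of the energy profile? How high is it?

Two conventions are needed to follow the path. On the bonding side, the bond orders are of Wiberg's kind, in the IAO basis and the charges are IAO charges. On the energy side, barriers are counted from the complex of the two partners; unless something else is named they are given in electronic energy, in the gas phase, at B3LYP-D3(BJ)/def2-SVP.

The place to look at is the top of the profile, and there the two distances between the partners, from the carbonyl carbon to the ethoxy-bearing carbon and from the ethyl-bearing carbon to the methylene end. In the calculation, 42% into the stretch of the path in which the bonds change, the electronic energy at B3LYP-D3(BJ)/def2-SVP in the gas phase stands at 27.2 kcal/mol above the complex of the two partners; C6-C9 is 2.50 Å long (bond order 0.31), C2-C7 is 1.74 Å long (0.60). The position of the saddle point is thereby settled, as the transition state lies at 42% of the stretch of the path in which the bonds change.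

With the two contacts set side by side at that point, the question of sequence can be taken up for the whole path. The computed bond orders show that along the path C2-C7 changes before C6-C9.

What remains to inspect is the product end, where the four-membered ring is to be closed. The distance to watch there is the one between the ethyl-bearing carbon and the methylene end, beside the bond at the carbonyl carbon. At that end, 98% into the stretch of the path in which the bonds change, the electronic energy at B3LYP-D3(BJ)/def2-SVP in the gas phase stands at 2.6 kcal/mol above the complex of the two partners; C6-C9 is 1.76 Å long (bond order 0.87), C2-C7 is 1.54 Å long (0.91).

Finally the height of the climb. The optimised saddle point corresponds to a 27.2 kcal/mol barrier in electronic energy above the complex of the two partners at B3LYP-D3(BJ)/def2-SVP in the gas phase. A single-point energy on the same geometries yields a 30.2 kcal/mol barrier in electronic energy above the complex of the two partners at ωB97M-V/def2-TZVP//B3LYP-D3(BJ)/def2-SVP in the gas phase.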